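In `CC[CH:5](CC)[S:1][S@:7](C)=[O:9]>>CC[C:5](CC)=[S:1].C[S:7][OH:9]`, two ethyl groups sit on C5 beside H5, and S7 carries a methyl group and a doubly bonded O9. The step drawn here, read from left to right, is a syn elimination of a thiosulfinate over five centres, giving a thiocarbonyl compound and a sulfenic acid.

What is each molecule? On the left stands one molecule, the thiosulfinate `CC[CH:5](CC)[S:1][S@:7](C)=[O:9]`, in which C5 is bonded to S1, S1 to S7, and S7 is drawn as a stereocentre. On the right stand two molecules: the thiocarbonyl compound `CC[C:5](=[S:1])CC` and the sulfenic acid `C[S:7][OH:9]`, whose O9 bears the former H5.

Which bonds are new, and which are gone? H5-O9 forms. H5-C5 and S1-S7 break, as H5 passes from C5 to O9.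

What becomes of the other bonds between the reacting atoms? C5-S1 rises to a double bond, and S7-O9 drops to a single bond. With two neighbours on the right, S7 is no stereocentre there.

The geometries come from B3LYP-D3(BJ)/def2-SVP and stay the same at both levels; by reaction energy is meant the difference between the separate, relaxed molecules of the two sides; all energies are electronic energies in the gas phase. This step's reaction energy reads 13.0 kcal/mol at B3LYP-D3(BJ)/def2-SVP and 16.1 kcal/mol at ωB97M-V/def2-TZVP, a shift of +3.1 kcal/mol. Within the class, over 83 counted steps, the median shift is +4.9 kcal/mol and eight of ten fall between +2.8 kcal/mol and +6.3 kcal/mol; this step, one of those counted, lies inside that span. As to a further step of the class, add 4.9 kcal/mol to its reaction energy at B3LYP-D3(BJ)/def2-SVP to estimate the one at ωB97M-V/def2-TZVP, usually to within 2.1 kcal/mol, as far as that span reaches from the median; that margin is on the change of level alone. For this step the rule yields 13.0 kcal/mol plus 4.9 kcal/mol, that is 17.9 kcal/mol, where ωB97M-V/def2-TZVP gives 16.1 kcal/mol; the difference, 1.8 kcal/mol, is inside the margin.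

How often such an estimate holds was counted on some computed cases of the class; for further cases it may hold less often.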